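`C[C@@H:2]1[CH:5]=[C:8](c2ccc(Cl)cc2)[CH2:9][S:6]1(=O)=O`

Take the bonds C2-S6 and C9-S6, and read what has to happen to them in `C[C@@H:2]1[CH:5]=[C:8](c2ccc(Cl)cc2)[CH2:9][S:6]1(=O)=O>>C/[CH:2]=[CH:5]/[C:8](c1ccc(Cl)cc1)=[CH2:9].O=[S:6]=O`. The step drawn here, read from left to right, is a cheletropic loss of sulfur dioxide from a 3-sulfolene to a diene. What do you have on the left? You have one five-membered ring of four carbons and one sulfur, running C2, C5, C8, C9, S6, with a double bond between C5 and C8. What stands on the right? There are two molecules: sulfur dioxide, which is S6 with its two oxygens, and an open chain of C2, C5, C8 and C9 with two carbon-carbon double bonds, the diene. Which bonds are gone? C2-S6 and C9-S6 both break, and these are the two bonds that tie S6 to carbon. Which bonds are new? No new pair of atoms is joined. C2-C5 rises to a double bond, C8-C9 rises to a double bond, and C5-C8 drops to a single bond. What sits at the reacting atoms? C2 carries a methyl group and a hydrogen, and on the left it is a stereocentre, drawn with one configuration. In the diene, C2 is no stereocentre, and its methyl group and C8 are drawn trans across the C2-C5 double bond. C5 carries one hydrogen. C8 carries a phenyl ring with a chlorine in the para position. C9 is a ring methylene on the left and the methylene end of the diene on the right. A reaction energy here is the product side's energy less the reactant side's, taken between the separate, relaxed molecules of the two sides; throughout this class one molecule becomes two; a single level serves throughout, B3LYP-D3(BJ)/def2-SVP in the gas phase, for geometries and harmonic frequencies too. The correction of this step is -3.8 kcal/mol: its reaction energy is 10.1 kcal/mol in electronic energy and 6.3 kcal/mol with zero-point energy. Zero-point energy is what vibrations hold even at absolute zero; one molecule ends as two, so some vibrations have turned into free motion, and the product side holds less zero-point energy. Class aside, over 8,144 computed steps in which one molecule becomes two, none larger than 24 non-hydrogen atoms, around a median of -3.8 kcal/mol, four in five of the corrections lie from -5.0 kcal/mol to -2.4 kcal/mol; for a step whose class is not counted, that gives: electronic reaction energy less 3.8 kcal/mol, margin 1.4 kcal/mol. Set apart as this class, 493 counted steps show a median correction of -3.5 kcal/mol, with -3.8 kcal/mol to -3.2 kcal/mol for four in five; the step told here stands at the lower end of that range. The reaction energy with zero-point energy of a further step of this class is estimated by its electronic reaction energy less 3.5 kcal/mol, the margin being 0.3 kcal/mol (how far that range reaches from its median); it is the correction's spread that the margin measures: how accurate the reaction energy is at this level is another matter. On this step the rule by the count of molecules gives 6.3 kcal/mol, which is the computed value to the tenth. By the class's median, 10.1 kcal/mol less 3.5 kcal/mol, the estimate for this step is 6.6 kcal/mol: a gap of 0.3 kcal/mol to the computed 6.3 kcal/mol, inside the class's margin of 0.3 kcal/mol; on this step the rule by the count of molecules is the closer of the two. This step's electronic reaction energy is better taken from ωB97M-V/def2-TZVP, which on the same geometries gives +18.1 kcal/mol.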